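Take the two partners as drawn, `COC(=O)[c:7]1o[cH:8][cH:5][cH:9]1` and `COC(=O)OC[CH:4]=[O:6]`, and look at what sits on the reacting atoms. C7 belongs to a five-membered ring, carries the ester group and stands next to the ring oxygen. C8, on the other side of that oxygen, carries only hydrogen. C4 is the aldehyde carbon, O6 is its oxygen, and the neighbour of C4 is a methylene bearing the carbonate group.

What happens when they meet? The whole step is `COC(=O)[c:7]1o[cH:8][cH:5][cH:9]1.COC(=O)OC[CH:4]=[O:6]>>COC(=O)OC[C@@H:4]1[C@@:7]2(C(=O)OC)O[C@H:8]([CH:5]=[CH:9]2)[O:6]1`. The step drawn here, read from left to right, is a hetero-Diels-Alder reaction of a diene with a heterodienophile. Two bonds form, C7-C4 and C8-O6. C4-O6 drops to a single bond, and so do C7-C9 and C5-C8, while C9-C5 rises to a double bond. The path is the endo one, and at its saddle point the reacting atoms form a ring of six.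

How hard should this be? Here is how a blind forecast went. The forecaster reasoned that the ring would have to give up its stabilisation, which should raise the barrier. It thought that a carbonyl would be a poor partner for this ring. The ester group on C7 should pull electron density from the ring, and the aldehyde should be electron-poor too. Neither partner, it reasoned, would suit the other. The forecaster reasoned that trading two pi bonds for two sigma bonds would repay the lost ring stabilisation only in part. It expected the product to lie below the separated molecules.

Now one convention for all that comes: unless something else is named, an energy here is an electronic energy at ωB97M-V/def2-TZVP on geometries from B3LYP-D3(BJ)/def2-SVP in the gas phase and a barrier is counted from the separated molecules. How high is the saddle point? The calculation gives a 20.2 kcal/mol barrier in electronic energy above the separated molecules at ωB97M-V/def2-TZVP//B3LYP-D3(BJ)/def2-SVP in the gas phase. The blind forecast of 31.0 kcal/mol for the barrier in electronic energy above the separated molecules at ωB97M-V/def2-TZVP//B3LYP-D3(BJ)/def2-SVP in the gas phase proved 10.8 kcal/mol too high.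

Is that the only number you could quote? With zero-point energy included you reach a 22.1 kcal/mol barrier in electronic energy with zero-point energy above the separated molecules at ωB97M-V/def2-TZVP//B3LYP-D3(BJ)/def2-SVP in the gas phase. The enthalpy of activation is the enthalpy difference between the saddle point and the separated molecules, with vibrational and thermal energy counted alongside the electronic energy. Next comes a 21.2 kcal/mol barrier in enthalpy above the separated molecules at ωB97M-V/def2-TZVP//B3LYP-D3(BJ)/def2-SVP in the gas phase. Turn to free energy and you have a 36.7 kcal/mol barrier in free energy (harmonic, 1 atm) above the separated molecules at ωB97M-V/def2-TZVP//B3LYP-D3(BJ)/def2-SVP in the gas phase. Treat the low modes differently and you have a 37.2 kcal/mol barrier in free energy (low modes after Grimme, 1 atm) above the separated molecules at ωB97M-V/def2-TZVP//B3LYP-D3(BJ)/def2-SVP in the gas phase. Change the standard state and you get a 34.8 kcal/mol barrier in free energy (harmonic, 1 M) above the separated molecules at ωB97M-V/def2-TZVP//B3LYP-D3(BJ)/def2-SVP in the gas phase, and with the other treatment of the low modes, a 35.3 kcal/mol barrier in free energy (low modes after Grimme, 1 M) above the separated molecules at ωB97M-V/def2-TZVP//B3LYP-D3(BJ)/def2-SVP in the gas phase.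

What if you keep the structures and change the method? One set of structures, the saddle point and the minima on both sides as optimised at B3LYP-D3(BJ)/def2-SVP, gives a barrier in electronic energy above the separated molecules in the gas phase of 18.3 kcal/mol at B3LYP-D3(BJ)/def2-SVP, 22.4 kcal/mol at ωB97X-D/6-311+G(d,p), 19.4 kcal/mol at ωB97X-D/def2-SVP and 20.2 kcal/mol at ωB97M-V/def2-TZVP. Now look at the shifts. With B3LYP-D3(BJ)/def2-SVP as the reference, ωB97X-D/def2-SVP//B3LYP-D3(BJ)/def2-SVP gives a barrier, counted from the separated molecules, that is 1.1 kcal/mol higher, in electronic energy in the gas phase. With B3LYP-D3(BJ)/def2-SVP as the reference, ωB97X-D/6-311+G(d,p)//B3LYP-D3(BJ)/def2-SVP gives a barrier, counted from the separated molecules, that is 4.1 kcal/mol higher, in electronic energy in the gas phase.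

Where does the step lead? The path shows a reaction energy of 9.0 kcal/mol in electronic energy between the minima at the two ends of the path at ωB97M-V/def2-TZVP//B3LYP-D3(BJ)/def2-SVP in the gas phase. The same path shows a reaction energy of 16.3 kcal/mol in electronic energy between the minima at the two ends of the path at B3LYP-D3(BJ)/def2-SVP in the gas phase. The separate molecules show a reaction energy of 0.9 kcal/mol in electronic energy between the separate, relaxed molecules of the two sides at ωB97M-V/def2-TZVP//B3LYP-D3(BJ)/def2-SVP in the gas phase. The blind forecast of -6.0 kcal/mol for the reaction energy in electronic energy between the separate, relaxed molecules of the two sides at ωB97M-V/def2-TZVP//B3LYP-D3(BJ)/def2-SVP in the gas phase proved 6.9 kcal/mol too low.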